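Notes to self on the shift in `C[CH:5]([C-:1]=[NH2+:7])/[C:9](N)=C\N`. One bond has to be made, C9-C1, and one has to be broken, C9-C5. Everything else is bookkeeping around those two.

Reading the reactant as drawn: C5 is a carbon that carries a methyl group, one hydrogen, C1 and C9. C1 is drawn with a negative formal charge and a double bond to N7, which is drawn with a positive formal charge and two hydrogens. C9 is the carbon of the diamino alkene arm; it bears an amino group and is double-bonded to a carbon that bears another amino group. In the product `C/[CH:5]=[C:1](\[C:9](N)=C/N)[NH2:7]` that whole arm hangs on C1, so it has moved over by one carbon. As drawn, C1-C5 rises to a double bond and C1-N7 drops to a single bond, and the formal charges are gone. N7 ends as a plain amino group on C1.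

At the transition state C1, C5 and C9 form a three-membered ring, with C1-N7 lying outside it.

Questions to carry along the path. Do the two bonds at C9 change at once or in sequence? Where on the path does the top sit? How high is it?

Conventions, so I never mix them up: the charges are IAO charges and the bond orders are of Wiberg's kind, in the IAO basis. And for energies, unless something else is named, an energy here is an electronic energy at B3LYP-D3(BJ)/def2-SVP in the gas phase, and a barrier is counted from the minimum at the reactant end of the path.

Sequence comes up as soon as C9 has two partners to choose between. The computed path settles it: along the path C9-C1 changes before C9-C5.

Now the top of the path. What to look at here is C9 held between C1 and C5, and what each of the two contacts is worth. In the calculation, 69% into the stretch of the path in which the bonds change, the electronic energy at B3LYP-D3(BJ)/def2-SVP in the gas phase stands at 29.4 kcal/mol above the minimum at the reactant end of the path; C9-C1 is 1.59 Å long (bond order 0.78), C9-C5 is 1.83 Å long (0.50).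

That point is the height question too. The step has a 29.4 kcal/mol barrier in electronic energy above the minimum at the reactant end of the path at B3LYP-D3(BJ)/def2-SVP in the gas phase. A single-point energy on the same geometry gives a 32.0 kcal/mol barrier in electronic energy above the minimum at the reactant end of the path at ωB97M-V/def2-TZVP//B3LYP-D3(BJ)/def2-SVP in the gas phase.

Past the top, what to watch is the same pair of distances. How far has C9 come away from C5, and what is its link to C1 worth by then? Also worth checking is where the energy stands against the reactant end once the bond changes are close to done. Near the product end of the stretch, 98% into the stretch of the path in which the bonds change, the electronic energy at B3LYP-D3(BJ)/def2-SVP in the gas phase stands at 2.3 kcal/mol above the minimum at the reactant end of the path; C9-C1 is 1.51 Å long (bond order 0.96), C9-C5 is 2.20 Å long (0.06).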